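In `C[C:6]1=[C:3](c2cccc(C#N)c2)[N:5](C)[C:4](=[O:8])[C:1]1=O>>C[C:6](/[C:3](c1cccc(C#N)c1)=[N:5]/C)=[C:1]=O.[C-:4]#[O+:8]`, the left-hand molecule carries a methyl group on N5, a methyl group on C6 and, on C3, a phenyl ring with a cyano group at its meta position. As drawn, from left to right, this step is a loss of carbon monoxide from a pyrrole-2,3-dione to an imidoylketene. The reactant `C[C:6]1=[C:3](c2cccc(C#N)c2)[N:5](C)[C:4](=[O:8])[C:1]1=O` is a five-membered ring of four carbons and one nitrogen, with a double bond between C6 and C3. C4 is the amide carbonyl carbon: it holds O8 and is bonded to N5 and C1. Next to it, C1 is a ketone carbonyl carbon bonded to C4 and C6. Two bonds break, N5-C4 and C4-C1, and both belong to C4. That takes C4 and O8 out of the ring as `[C-:4]#[O+:8]`, carbon monoxide, where C4 carries a formal negative charge and O8 a formal positive one. The C4-O8 link is drawn double in the reactant and triple in that small molecule. The other product `C/[N:5]=[C:3](/[C:6](C)=[C:1]=O)c1cccc(C#N)c1` is an open chain with the atoms N5, C3, C6 and C1 in a row. N5-C3 rises to a double bond, and N5 becomes an imine nitrogen with two bonded neighbours. C6-C3 drops to a single bond. C1-C6 rises to a double bond. C1 holds two double bonds, one to C6 and one to its oxygen, as the central carbon of the ketene. The imine and the ketene groups stand side by side in the chain. Neither the reactant nor the chain carries a formal charge. The geometries are those optimised in the gas phase, and a solvent model enters by single-point energies on them; every barrier here is an electronic energy at B3LYP-D3(BJ)/def2-SVP; every barrier is taken from the reactant at its lowest located minimum. From a conductor-like polarizable continuum model of acetonitrile to the SMD (solvation model based on density) continuum model of acetonitrile this step's barrier goes from 54.9 kcal/mol to 56.7 kcal/mol, and the shift is +1.8 kcal/mol. Looking at all 245 counted steps of this class, eight of ten shifts lie from +1.3 kcal/mol to +1.9 kcal/mol, around a median of +1.6 kcal/mol; this step belongs to those counted and lies within that span. When a further step of the class is taken up, its barrier in the conductor-like model of acetonitrile plus 1.6 kcal/mol stands for the one in the SMD model of acetonitrile, in most cases within 0.3 kcal/mol, the farthest that the span runs from its median; the margin is as wide as the shift scatters in the class and says nothing of a model's accuracy. On the present step 54.9 kcal/mol plus 1.6 kcal/mol comes out at 56.5 kcal/mol, while the SMD model of acetonitrile gives 56.7 kcal/mol, and that leaves 0.2 kcal/mol, inside the margin; without the 1.6 kcal/mol of the rule the gap is 1.8 kcal/mol.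

How often such an estimate holds was counted on some computed cases of the class; for further cases it may hold less often.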